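A forecaster working blind on this case could see the structures, the bonds that change, the level and the medium, but none of the calculation's numbers. The reaction as drawn is `c1ccc([N+:5](=[CH2:7])[O-:1])cc1.COC(=O)C[C:9]#[CH:3]>>COC(=O)C[C:9]1=[CH:3][O:1][N:5](c2ccccc2)[CH2:7]1`. As drawn, from left to right, this step is a 1,3-dipolar cycloaddition of a nitrone to an alkyne. Partner A is `[CH2:7]=[N+:5]([O-:1])c1ccccc1`, which bears O1, N5 and C7, and partner B is `[CH:3]#[C:9]CC(=O)OC`, which bears C3 and C9.

In partner A, N5 bears a formal positive charge and a phenyl ring, O1 bears a formal negative charge, and the methylene end C7 is joined to N5 by a double bond. In partner B, C3 is the terminal alkyne carbon with its hydrogen, and C9 bears a methylene group that leads on to the ester group. Two bonds form, C7-C9 and O1-C3, and a ring of five atoms closes through O1, N5, C7, C9 and C3. C7-N5 drops to a single bond, and the triple bond C9-C3 becomes the double bond of the ring.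

The forecaster mistook C7 for the more nucleophilic end of partner A and O1 for the more electrophilic end, though in a nitrone the oxygen is the nucleophilic end and the carbon the electrophilic one. It reasoned that the ester-bearing methylene would withdraw inductively and leave C3 the more electron-poor alkyne carbon. On its mistaken view of the nitrone, the natural pairing would then put C7 on C3. The forecaster concluded that the drawn pairing of C7 with C9 would be a mismatch of polarity, and it expected that mismatch to raise the barrier somewhat. It judged that neither partner would be strongly polarized, and it expected a fairly synchronous step. The forecaster expected C7-C9 to be slightly more advanced than O1-C3 because, on its view of the nitrone, the carbon end of the dipole should drive the interaction. Both forming distances should sit above product values and clearly within bonding range. It expected the transition state to lie near the middle of the path, neither reactant-like nor product-like.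

The calculated path comes next, item by item. Unless the sentence names something else, read every energy as electronic energy at ωB97M-V/def2-TZVP on geometries from B3LYP-D3(BJ)/def2-SVP in the gas phase and every barrier as measured from the complex of the two partners. The path has a single stage.

The optimised saddle point has a C7-C9 distance of 2.19 Å at the transition state. The forecast of 2.20 Å for C7-C9 came out 0.01 Å too long, which counts as a hit. On the oxygen side the saddle point has an O1-C3 distance of 2.15 Å. The forecast of 2.28 Å for O1-C3 came out 0.13 Å too long, which counts as a hit. The closed ring then has a C7-C9 distance of 1.51 Å at the product end of the path and an O1-C3 distance of 1.36 Å.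

The next question is how far the bonds have come. The bond orders are of Wiberg's kind, in the IAO basis and the charges are IAO charges, at B3LYP-D3(BJ)/def2-SVP. The bonds that the partners bring in stand at C7-N5 with a bond order of 1.37 at the transition state, C9-C3 with a bond order of 2.49 and N5-O1 with a bond order of 1.22. For the new bonds, the bond order of C7-C9 at the transition state, 0.34, and that of O1-C3, 0.31, are about the same. C7-C9 stands at 33% of its change in bond order at the transition state, and O1-C3 stands at 28% of its change in bond order. On average the two forming bonds stand at 30% of their change in bond order, with a synchronicity of 0.91 at the transition state. The blind forecast that the transition state would be central does not hold: the transition state is early.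

The orbitals of the two partners offer one further view of the encounter. On that side, the gap from the HOMO of partner B to the LUMO of partner A at B3LYP-D3(BJ)/def2-SVP, 5.7 eV, is smaller than the gap from the HOMO of partner A to the LUMO of partner B at B3LYP-D3(BJ)/def2-SVP, 6.2 eV. The charge balance between the partners comes to a net charge of 0.02 e on partner A at the transition state and a net charge of -0.02 e on partner B at the transition state.

What remains is the energy. The price of bending each partner into its saddle-point shape is the first entry. The electronic distortion energy of partner A at B3LYP-D3(BJ)/def2-SVP in the gas phase, 10.4 kcal/mol, and that of partner B, 10.5 kcal/mol, are about the same. Against that stands an electronic interaction energy of -18.5 kcal/mol between the two distorted partners at the transition state at B3LYP-D3(BJ)/def2-SVP in the gas phase. Over the whole step the calculation has a reaction energy of -45.7 kcal/mol at ωB97M-V/def2-TZVP//B3LYP-D3(BJ)/def2-SVP in the gas phase, in electronic energy, between the minima at the two ends of the path.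

Two continuum media give a view of the surroundings. At B3LYP-D3(BJ)/def2-SVP, in electronic energy, the SMD (solvation model based on density) continuum model of toluene in place of the gas phase raises the barrier, counted from the separated molecules, by 2.9 kcal/mol. At B3LYP-D3(BJ)/def2-SVP, in electronic energy, the SMD (solvation model based on density) continuum model of acetonitrile in place of the gas phase raises the barrier, counted from the separated molecules, by 4.7 kcal/mol.

The height of the climb comes last. One set of structures, the saddle point and the minima on both sides as optimised at B3LYP-D3(BJ)/def2-SVP, gives a barrier in electronic energy above the complex of the two partners in the gas phase of 13.0 kcal/mol at B3LYP-D3(BJ)/def2-SVP, 14.0 kcal/mol at B3LYP/6-31G(d), 17.6 kcal/mol at M06-2X/def2-TZVP, 13.2 kcal/mol at PBE0-D3(BJ)/def2-TZVP and 16.5 kcal/mol at ωB97M-V/def2-TZVP. The blind forecast of 18.5 kcal/mol for the barrier in electronic energy above the complex of the two partners at ωB97M-V/def2-TZVP//B3LYP-D3(BJ)/def2-SVP in the gas phase came out 2.0 kcal/mol too high, which counts as a hit.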